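`C[C:5](C)(c1ccoc1)[c:9]1[n:7][o:6][c:4](=O)[o:3]1`

Which bonds does this step make and break, and what stands at the atoms that carry those changes?

Two methyl groups and a furan ring, bound through its beta carbon, sit on the quaternary carbon C5, next to the ring atom C9, in the step `C[C:5](C)(c1ccoc1)[c:9]1[n:7][o:6][c:4](=O)[o:3]1>>C[C:5](C)(c1ccoc1)[N:7]=[C:9]=[O:3].O=[C:4]=[O:6]`. The step drawn here, read from left to right, is a loss of carbon dioxide from a dioxazolone to an isocyanate (the Lossen type).

The reactant is a single molecule, and its dioxazolone ring is five-membered. The ring atoms, in order, are C9, N7, O6, C4 and O3, and C4 also bears a carbonyl oxygen outside the ring. The product side holds two molecules, the isocyanate `C[C:5](C)([N:7]=[C:9]=[O:3])c1ccoc1` and carbon dioxide `O=[C:4]=[O:6]`. C5-C9 breaks and C5-N7 forms as the new bond, which places C5 on N7 on the product side. N7-O6 breaks, and C4-O3 breaks. These two cuts divide the ring into one unit of N7, C9 and O3 and another of C4 and O6. In the isocyanate, C9-O3 rises to a double bond, and C9 is the central atom of the chain from N7 to O3. In carbon dioxide, O6-C4 rises to a double bond, and the other oxygen on C4 is the former carbonyl oxygen of the ring.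

For both reaction energies the reactant side's energy is taken off the product side's: a difference between the separate, relaxed molecules of the two sides; energies, geometries and harmonic frequencies alike come from B3LYP-D3(BJ)/def2-SVP, gas phase; throughout this class one molecule becomes two; 298.15 K, every species an ideal gas at 1 atm. The correction of this step is -14.5 kcal/mol: its reaction energy is -41.2 kcal/mol in electronic energy and -55.7 kcal/mol in free energy. By itself the entropy term is -13.0 kcal/mol: each of the two products has translation and rotation of its own, where the one reactant had a single share; the rest of the correction, -1.5 kcal/mol, is zero-point energy and thermal enthalpy. Across all classes, over 8,144 computed steps in which one molecule becomes two (none larger than 24 non-hydrogen atoms), around a median of -15.1 kcal/mol, four in five of the corrections lie from -17.1 kcal/mol to -13.3 kcal/mol; a step of an unknown class can go by this: take 15.1 kcal/mol off its electronic reaction energy, give or take 2.0 kcal/mol. The margin is too narrow for some kinds of splitting, though, which take off about 18 kcal/mol. Counting this class alone, 256 steps give a median correction of -14.1 kcal/mol, four in five between -14.6 kcal/mol and -13.7 kcal/mol; this step lies inside that range. With the class known, take 14.1 kcal/mol off a further step's electronic reaction energy to get the one in free energy, with a margin of 0.5 kcal/mol, as far as that range reaches from the median; a margin here is on the correction alone, not on the reaction energy's own accuracy. For this step the count of molecules alone leads to -56.3 kcal/mol, the calculation to -55.7 kcal/mol: a gap of 0.6 kcal/mol, inside the count's margin of 2.0 kcal/mol. By the class's rule the estimate is -41.2 kcal/mol less 14.1 kcal/mol, or -55.3 kcal/mol: a gap of 0.4 kcal/mol to the computed -55.7 kcal/mol, inside that rule's margin of 0.5 kcal/mol; here the class's rule comes nearer.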